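`C[C:9](C)=[C:1]=O.Cl[C:6]#[CH:8]`

Two methyl groups sit on C9 of the ketene `C[C:9](C)=[C:1]=O`, and C9 is double-bonded to C1, which also bears the oxygen by a double bond. A chlorine atom sits on C6 of the alkyne `Cl[C:6]#[CH:8]`, and a hydrogen sits on the other alkyne carbon, C8. The product side is the single molecule `C[C:9]1(C)[C:1](=O)[C:6](Cl)=[CH:8]1`. As drawn, from left to right, this step is a [2+2] cycloaddition of a ketene with an alkyne to a cyclobutenone. This product contains a four-membered ring of carbon atoms. Two bonds form: C9-C8 joins the methyl-bearing carbon of the ketene to the hydrogen-bearing end of the alkyne, and C1-C6 joins the carbonyl carbon to the chlorine-bearing end. No bond breaks outright. C9-C1 drops to a single bond, and C6-C8, triple in the alkyne, is the double bond of the ring in the product. Electronic energies in the gas phase are used throughout; one set of geometries, optimised at B3LYP-D3(BJ)/def2-SVP, serves both levels; a reaction energy is the difference between the separate, relaxed molecules of the two sides. From B3LYP-D3(BJ)/def2-SVP to B3LYP-D3(BJ)/def2-TZVP this step's reaction energy goes from -52.1 kcal/mol to -45.8 kcal/mol: a shift of +6.3 kcal/mol. Among the 76 steps counted for this class, the median shift is +7.1 kcal/mol, with eight of ten between +5.9 kcal/mol and +8.0 kcal/mol; among those counted, this step lies inside that span. As to a further step of the class, the reaction energy at B3LYP-D3(BJ)/def2-TZVP is estimated as the one at B3LYP-D3(BJ)/def2-SVP plus 7.1 kcal/mol, allowing 1.2 kcal/mol (how far that span reaches from its median); what the margin covers is the shift's spread among the counted steps, not the error of either level. On this step: -52.1 kcal/mol plus 7.1 kcal/mol gives -45.0 kcal/mol; the calculation at B3LYP-D3(BJ)/def2-TZVP has -45.8 kcal/mol, a gap of 0.8 kcal/mol, inside the margin.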